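A: The step to look at is `COC(=O)c1ccc([C@@:2]2(C)[CH:5]=[CH:4][O:3]2)cc1>>COC(=O)c1ccc(/[C:2](C)=[CH:5]\[CH:4]=[O:3])cc1`. O3-C2 breaks, and no bond forms between atoms that stood apart in the reactant.

B: So what is made is bond order on atoms already joined?

A: Yes. O3-C4 rises to a double bond. C5-C2 rises to a double bond. C4-C5 drops to a single bond. The four atoms end up as one open chain, running C2, C5, C4, O3.

B: What does the reactant look like around those atoms?

A: A four-membered ring with one oxygen and three carbons. C4 and C5 each carry one hydrogen and share the double bond of the ring. O3 stands between C4 and C2, and C2 is the saturated ring carbon, with four single bonds.

B: What hangs on C2?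

A: A methyl group and a benzene ring, and the benzene ring bears a methyl ester group para to C2. Both stay on C2 through the step, and the ester group is a spectator as drawn.

B: C2 is a stereocentre in the reactant. Is it one in the product?

A: No. In the product C2 has three neighbours, the methyl group, the benzene ring and C5, and the double bond to C5 takes the place of the ring bond to O3, so the stereocentre is gone.

B: And the other end of the chain?

A: C4 is now an aldehyde carbon with O3 as its carbonyl oxygen, and it keeps its hydrogen. The aldehyde, the alkene and the benzene ring stand in one conjugated line.

B: Nothing enters and nothing leaves, then?

A: Nothing. Reactant and product are isomers, and the step is a plain ring opening of one molecule.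

B: How high is the way from the ring to the open chain?

A: Energies are electronic, at B3LYP-D3(BJ)/def2-SVP; the barrier is counted from the minimum at the reactant end of the path; each number in a solvent rests on single points at the gas-phase geometries and is set against the gas phase; 0.5 kcal/mol or less counts as about the same.

B: The calculation finds for this ring opening a barrier of 21.9 kcal/mol in the gas phase.

A: For acetonitrile, the conductor-like model lowers the barrier by 2.0 kcal/mol; SMD lowers it by 1.7 kcal/mol.

B: For toluene, the conductor-like model lowers the barrier by 1.0 kcal/mol; SMD lowers it by 0.8 kcal/mol.

A: Acetonitrile leaves the barrier 1.0 kcal/mol below where toluene leaves it, both in the conductor-like model.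

B: The charges are IAO charges.

A: The labelled atoms are C2, O3, C4 and C5 as drawn, and at them O3-C2 breaks, O3-C4 rises to a double bond, C5-C2 rises to a double bond and C4-C5 drops to a single bond.

B: The labelled atoms bear 0.24 e more charge, whatever its sign, at the transition state than at the reactant end of the path.

A: Take 100 steps computed alike whose labelled atoms bear over 0.10 e more charge, signs aside, at the transition state: acetonitrile in the conductor-like model lowers the barrier in 62 of them, leaves it about the same in 21 and raises it in 17; this step is among the 62 with the lower barrier; in SMD acetonitrile lowers this step's barrier.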